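I write the step down before anything else: `[CH3:9][OH:8].C[C:2](C)=[N:1]c1cc(F)cc(F)c1>>[CH2:9]=[O:8].C[CH:2](C)[NH:1]c1cc(F)cc(F)c1`. The forecaster reasoned that this step should be costly, because H9 would have to pass through a three-centre arrangement and the heavier atoms would have to reorganise.

As drawn, from left to right, this step is an uncatalysed transfer of two hydrogens from an alcohol to an imine.

Partner A is `[CH3:9][OH:8]`, which bears H9, H8, O8 and C9, and partner B is `C[C:2](C)=[N:1]c1cc(F)cc(F)c1`, which bears N1 and C2.

I read the drawing once more and commit to what it shows. Two bonds form: H9-C2 and H8-N1. Two bonds break: H9-C9 and O8-H8. C9-O8 rises to a double bond. C2-N1 drops to a single bond. C2 carries two methyl groups. N1 carries a ring with two fluorine atoms.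

Those groups were the next thing the forecaster weighed. It reasoned that the two methyl groups on C2 should make that carbon a poorer acceptor of H9. The forecaster expected the two fluorine atoms to help C2 take up H9 somewhat, but it also expected them to make N1 a weaker proton acceptor. It judged that these two effects should partly cancel. The forecaster expected the carbonyl product to be poorly stabilised, so it judged that the two sides should lie close in energy. The forecaster concluded that the step should stay costly, and that it could name one figure for the barrier.

The same balance should decide the look of the transition state. The forecaster reasoned that a step this close to even should have a central transition state. It expected H9 to stand almost midway between C9 and C2. It argued that the carbon-hydrogen bond at C9 would be intrinsically short, so it expected the H9-C9 distance to be slightly the shorter of the two. The forecaster guessed one distance for each side.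

Now the calculation. I need energies, and I fix their meaning at once. The level is ωB97M-V/def2-TZVP//B3LYP-D3(BJ)/def2-SVP in the gas phase and the energies are given in electronic energy, unless something else is named; a barrier is counted from the separated molecules.

I begin with the balance between the two sides. The calculation gives a -0.6 kcal/mol reaction energy in electronic energy between the separate, relaxed molecules of the two sides at ωB97M-V/def2-TZVP//B3LYP-D3(BJ)/def2-SVP in the gas phase.

How high is the pass between them? One figure comes from the functional used for the geometries: a barrier in electronic energy above the separated molecules at B3LYP-D3(BJ)/def2-SVP in the gas phase that comes to 19.4 kcal/mol. The figure I carry forward is a barrier in electronic energy above the separated molecules at ωB97M-V/def2-TZVP//B3LYP-D3(BJ)/def2-SVP in the gas phase that comes to 31.3 kcal/mol.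

The blind forecast of 34.0 kcal/mol for the barrier in electronic energy above the separated molecules at ωB97M-V/def2-TZVP//B3LYP-D3(BJ)/def2-SVP in the gas phase was 2.7 kcal/mol too high.

Next I go to the saddle point itself. It carries a single imaginary frequency of 896i cm-1.

I start with H9, on the side it leaves. The reacting methanol has an H9-C9 distance of 1.11 Å at the reactant end of the path, and the optimised saddle point has an H9-C9 distance of 1.27 Å at the transition state. The forecast of 1.35 Å for H9-C9 was 0.08 Å too long, which counts as a hit.

Now the side H9 goes to. The path ends with an H9-C2 distance of 1.10 Å at the product end of the path, and the saddle point has an H9-C2 distance of 1.52 Å at the transition state. The forecast of 1.40 Å for H9-C2 was 0.12 Å too short.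

I turn to the other hydrogen, H8. Its starting point is an O8-H8 distance of 0.98 Å at the reactant end of the path, and the saddle point then shows an O8-H8 distance of 1.44 Å at the transition state. On the nitrogen side, the saddle point has an H8-N1 distance of 1.11 Å, and the path ends with an H8-N1 distance of 1.02 Å at the product end of the path.

What does it cost to bend the two molecules into this shape? The electronic distortion energy of partner A at B3LYP-D3(BJ)/def2-SVP in the gas phase, 72.1 kcal/mol, is larger than that of partner B, 11.3 kcal/mol. Opposite that cost stands an electronic interaction energy of -63.9 kcal/mol between the two distorted partners at the transition state at B3LYP-D3(BJ)/def2-SVP in the gas phase.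

And the orbitals? The gap from the HOMO of partner B to the LUMO of partner A at B3LYP-D3(BJ)/def2-SVP, 7.7 eV, is larger than the gap from the HOMO of partner A to the LUMO of partner B at B3LYP-D3(BJ)/def2-SVP, 6.6 eV.

Distances alone leave me short of a measure of progress. By bond order is meant the Wiberg bond order in the IAO basis, at B3LYP-D3(BJ)/def2-SVP.

I take the two heavy-atom bonds at the saddle point. The calculation puts them at a bond order of 1.33 for C9-O8 at the transition state and a bond order of 1.32 for C2-N1.

Then the four bonds to hydrogen. How far has each one come? H9-C2 has covered 35% of the way to its product bond order, and H9-C9 has covered 38% of the way to its product bond order. H8-N1 has covered 72% of the way to its product bond order, and O8-H8 has covered 72% of the way to its product bond order.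

One last pair of measures remains. The four forming and breaking bonds have made 54% of their change in bond order on average, and the structure has a synchronicity of 0.78 at the transition state.

On the look of the saddle point, the blind forecast that the transition state would be central holds: this is a central transition state.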